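Let us start with what the two drawings tell us. The one partner is `CC(=O)[C:5]#[N+:7][O-:6]`. Its reacting atoms are the chain C5, N7, O6: C5 is triply bonded to N7, N7 bears the formal positive charge, O6 the formal negative one. An acetyl group sits on C5, so a carbonyl carbon is the direct neighbour of that reacting carbon. The other partner is `N#CC[CH:8]=[CH2:4]`. Here the reacting atoms are the two carbons of the alkene. C4 is the unsubstituted methylene end. C8 carries one hydrogen and a methylene group, and that methylene group carries the cyano group, so the nitrile is one carbon removed from the double bond.

The product is `CC(=O)[C:5]1=[N:7][O:6][C@H:8](CC#N)[CH2:4]1`, a ring of five atoms as drawn, in which C8 has become a stereocentre attached to oxygen. Reading from one side of the arrow to the other, C5-C4 forms and O6-C8 forms. The triple bond C5-N7 drops to a double bond, and the double bond C4-C8 drops to a single bond. The formal charges on N7 and O6 are gone in the product. At the transition state the reacting atoms form a ring of five.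

Now we write our questions on the board. How many stages does the path have? Where on it does the transition state lie? How high is the barrier? Where does each of the two new bonds reach the midpoint of its change?

Two conventions, and then we walk. For the energies, barriers are counted from the complex of the two partners; unless something else is named they are given in electronic energy, in the gas phase, at B3LYP-D3(BJ)/def2-SVP. For the electronic bookkeeping, the bond orders are of Wiberg's kind, in the IAO basis and the charges are IAO charges.

We begin at the reactant end and look at the two gaps that have to close, carbon to carbon and oxygen to carbon. 2% into the stretch of the path in which the bonds change, the electronic energy at B3LYP-D3(BJ)/def2-SVP in the gas phase stands at 9.4 kcal/mol above the complex of the two partners; C5-C4 is 2.53 Å long (bond order 0.06), O6-C8 is 2.75 Å long (0.04).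

Next we ask for the shape of the whole path, and the calculation finds that the path has a single stage. As for the saddle point, the transition state lies at 28% of the stretch of the path in which the bonds change, and judged by how far the bond changes have come, the transition state is early.

How high is it there? The top of the path corresponds to a 13.5 kcal/mol barrier in electronic energy above the complex of the two partners at B3LYP-D3(BJ)/def2-SVP in the gas phase. A single-point energy on the same geometry yields a 15.8 kcal/mol barrier in electronic energy above the complex of the two partners at ωB97M-V/def2-TZVP//B3LYP-D3(BJ)/def2-SVP in the gas phase.

Beyond the saddle point we follow each new bond by itself and ask for its midpoint. On the carbon side, C5-C4 reaches half of its change at 41% of the stretch of the path in which the bonds change. On the oxygen side, O6-C8 reaches half of its change at 57% of that stretch.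

What remains is the product end. There we look at the same two distances again, now as bonds of the ring, and at the energy beside them. 98% into the stretch of the path in which the bonds change, the electronic energy at B3LYP-D3(BJ)/def2-SVP in the gas phase stands at 32.9 kcal/mol below the complex of the two partners; C5-C4 is 1.53 Å long (bond order 0.98), O6-C8 is 1.64 Å long (0.82).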